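`Br[c:8]1[n:9][n:7][cH:10][n:5][n:4]1.C[C:2]#[CH:1]>>C[C:2]1=[CH:1][C@:8]2(Br)[N:9]=[N:7][C@H:10]1[N:5]=[N:4]2`

`CC(C)O[c:8]1[n:9][n:7][cH:10][n:5][n:4]1.C[C:2]#[CH:1]>>CC(C)O[C@@:8]12[N:9]=[N:7][C@@H:10]([N:5]=[N:4]1)[C:2](C)=[CH:1]2`

Each of the two reactions drawn here, read from left to right, is a Diels-Alder reaction of an azine with an alkyne.

The single change between the two structures is the group on C8: a bromine atom in the bromo member, an isopropoxy group bound through its oxygen in the isopropoxy member. C8 is a carbon of the azine, a six-membered ring that runs C8, N9, N7, C10, N5, N4 and closes back on C8. Its four nitrogens stand in two adjacent pairs, and its two carbons face each other across the ring. C10 carries hydrogen in both members. The alkyne in both is propyne, with hydrogen on C1 and the methyl group on C2. In both reactions a new bond C8-C1 forms and a new bond C10-C2 forms; no bond breaks outright. The changed group sits directly on an atom that takes a new bond. Within the ring, C8-N4, C8-N9, N5-C10 and N7-C10 each drops to a single bond, and N4-N5 and N9-N7 each rises to a double bond. C1-C2, a triple bond in propyne, is a double bond in the product. Each product is bicyclic: C8 and C10 are bridgeheads joined by three bridges of two atoms each, namely N4 and N5, N9 and N7, C1 and C2. The bromine atom or the isopropoxy group stands on bridgehead C8.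

All barriers here are electronic energies in the gas phase; at 1.0 kcal/mol or less a gap counts as too close to call; the zero of both barriers is the separated molecules; each structure is the one optimised at B3LYP-D3(BJ)/def2-SVP, whatever the level of its energy. At M06-2X/def2-TZVP the barrier is 17.2 kcal/mol for the bromo member and 20.1 kcal/mol for the isopropoxy member: the two lie 2.9 kcal/mol apart, and the bromo member has the lower barrier. At ωB97M-V/def2-TZVP, the bromo member has a barrier of 17.0 kcal/mol and the isopropoxy member one of 19.9 kcal/mol: the two lie 2.9 kcal/mol apart, and the bromo member has the lower barrier. The change from M06-2X/def2-TZVP to ωB97M-V/def2-TZVP moves the bromo member's barrier by -0.2 kcal/mol and the isopropoxy member's by -0.2 kcal/mol: taken as the isopropoxy member's barrier less the bromo member's, the gap is +2.9 kcal/mol before the change and after, the same to the tenth. For the 50 pairs counted in this class, which 50 reactions make up, by size, the median move is 0.2 kcal/mol for a barrier and 0.3 kcal/mol for a gap, and eight gaps of ten move by 0.5 kcal/mol or less; where the gap is called at M06-2X/def2-TZVP, in 21 pairs, the order holds at ωB97M-V/def2-TZVP in 17, turns in none and is too close to call in 4; this pair is among those counted. Turning to a further pair of the class, the gap at ωB97M-V/def2-TZVP is estimated as the gap at M06-2X/def2-TZVP, plus or minus 0.5 kcal/mol in eight cases of ten; a barrier by itself moves by 0.2 kcal/mol in the median, no further than a gap (0.3 kcal/mol); how true either level is lies outside these numbers. With 0.0 kcal/mol, the move of this pair's gap lies within the allowance of 0.5 kcal/mol; and the order stands: the lower barrier is the bromo member's at M06-2X/def2-TZVP and at ωB97M-V/def2-TZVP.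

How often such an estimate holds was counted on some computed cases of the class; for further cases it may hold less often.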